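`CC(C)(C)[CH2:10]/[CH:1]=[CH:8]\[CH:6]=[CH:4]/[CH:5]=[CH2:3]>>CC(C)(C)/[CH:10]=[CH:1]/[CH:8]=[CH:6]\[CH:4]=[CH:5]/[CH3:3]`

`Clc1ccc([CH2:10]/[CH:1]=[CH:8]\[CH:6]=[CH:4]/[CH:5]=[CH2:3])cc1>>Clc1ccc(/[CH:10]=[CH:1]/[CH:8]=[CH:6]\[CH:4]=[CH:5]/[CH3:3])cc1`

Each of the two reactions drawn here, read from left to right, is a [1,7]-sigmatropic hydrogen shift.

One change separates the two structures: the group on C10. In the tert-butyl member C10 carries a tert-butyl group; in the 4-chlorophenyl member it carries a benzene ring with chlorine para to C10. Each reactant is an open-chain conjugated triene, running C3, C5, C4, C6, C8, C1, C10. There is a methylene end at C3, double bonds at C5-C3, C6-C4 and C1-C8, and a saturated C10 at the other end. C10 holds H10, one further hydrogen and the varied group.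

Bond changes are identical in both reactions. H10-C10 breaks and H10-C3 forms, taking H10 from one end of the chain to the other. C1-C8, C6-C4 and C5-C3 each drop to a single bond; C10-C1, C8-C6 and C4-C5 each rise to a double bond.

Position of the group, for my own reference: directly on C10, an atom that loses a bond. Nothing inside the group changes as drawn.

Each product is again a conjugated triene, now with a methyl end at C3. The double bond C10-C1 is drawn trans and carries the group on C10.

One set of geometries, from B3LYP-D3(BJ)/def2-SVP, serves both levels; electronic energy and the gas phase apply to every barrier here; two barriers that lie 1.0 kcal/mol or less apart count as too close to call; the zero of both barriers is the reactant at its lowest located minimum.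

For the tert-butyl member the barrier at B3LYP-D3(BJ)/def2-SVP is 21.4 kcal/mol, for the 4-chlorophenyl member it is 18.2 kcal/mol; between the two lies a gap of 3.2 kcal/mol, the 4-chlorophenyl member being the lower.

The tert-butyl member's barrier stands at 27.5 kcal/mol and the 4-chlorophenyl member's at 25.1 kcal/mol at ωB97M-V/def2-TZVP, a gap of 2.4 kcal/mol with the 4-chlorophenyl member as the lower.

The change from B3LYP-D3(BJ)/def2-SVP to ωB97M-V/def2-TZVP moves the tert-butyl member's barrier by +6.1 kcal/mol and the 4-chlorophenyl member's by +6.9 kcal/mol; the gap between the two, counted as the 4-chlorophenyl member's barrier less the tert-butyl member's, changes from -3.2 kcal/mol to -2.4 kcal/mol, by 0.8 kcal/mol.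

Over 165 counted pairs, made of 68 reactions of this class, barriers move by 6.2 kcal/mol in the median, gaps by 0.5 kcal/mol, each taken without its sign; in eight of ten pairs the gap moves by 0.8 kcal/mol at most; taken over the 103 pairs whose gap is called at B3LYP-D3(BJ)/def2-SVP: the same order at ωB97M-V/def2-TZVP in 80, the other order in none, too close to call in 23; this pair is among those counted.

With a further pair of the class in view, take the gap at B3LYP-D3(BJ)/def2-SVP as the estimate of the gap at ωB97M-V/def2-TZVP, usually to within 0.8 kcal/mol; a barrier by itself moves by 6.2 kcal/mol in the median, at least twice as far as a gap (0.5 kcal/mol); the 0.8 kcal/mol comes from the spread of the gaps' moves and says nothing of the error of either level.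

With 0.8 kcal/mol, the move of this pair's gap lies within the allowance of 0.8 kcal/mol; the pair's order holds: the 4-chlorophenyl member has the lower barrier at B3LYP-D3(BJ)/def2-SVP and at ωB97M-V/def2-TZVP.

How often such an estimate holds was counted on some computed cases of the class; for further cases it may hold less often.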